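Which bonds must be made and broken in `O=C1CO[CH2:5][CH2:4]1>>[H][H].O=C1CO[CH:5]=[CH:4]1`, and how far is the barrier of this step corrected between two kinds of energy? The class of this step gathers steps that start from one molecule, drawn from two public data sets and recomputed at one level, in each of which, as here, a hydrogen-hydrogen bond forms, two carbon-hydrogen bonds break and a carbon-carbon single bond becomes a double bond. In the steps of one class the same bonds change and the same ones share an atom; the members have at most 9 non-hydrogen atoms. The bond to be made is H4-H5, between a hydrogen on C4 and a hydrogen on C5; the bonds to be broken are C4-H4 and C5-H5, and C4-C5 rises to a double bond. The reactant, `O=C1[CH2:4][CH2:5]OC1`, is a saturated five-membered ring of four carbons and one oxygen, and one of the ring carbons is a ketone carbonyl carbon. C4 and C5 are two neighbouring methylene carbons of that ring, and each bears two hydrogens as drawn. C4 is bonded to the carbonyl carbon, and C5 is bonded to the ring oxygen. H4 is one of the two hydrogens on C4, and H5 is one of the two on C5. The ring oxygen and the carbonyl carbon are joined on the other side of the ring by a third methylene group. At the saddle point C4, C5, H5 and H4 form a ring of four atoms. The products are two molecules: `[H][H]`, molecular hydrogen built from H4 and H5, and the unsaturated ketone `O=C1[CH:4]=[CH:5]OC1`, in which the new double bond joins C4 to C5 and each of these carbons bears one hydrogen. The two barriers are taken from the minimum at the reactant end of the path; one level serves throughout, B3LYP-D3(BJ)/def2-SVP, for geometries and harmonic frequencies too; free energies are for an ideal gas at 1 atm, 298.15 K; in this class one molecule passes through the saddle point. To reach a free energy of activation the electronic barrier is corrected for zero-point energy, for thermal enthalpy and, through minus the temperature times its change, for entropy. This step's barrier goes from 94.9 kcal/mol in electronic energy to 89.0 kcal/mol in free energy: by -5.9 kcal/mol. Over 87 counted steps of the class: a median correction of -6.6 kcal/mol, -7.8 kcal/mol to -5.6 kcal/mol for four in five; this step's correction lies inside that range. With only the electronic barrier of a further step in hand: take off 6.6 kcal/mol, keep 1.2 kcal/mol as margin; at least four of five counted steps lay inside. Applied here the rule yields 88.3 kcal/mol, the calculation 89.0 kcal/mol; that leaves 0.7 kcal/mol, which is inside the margin.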